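`CCC[C:8]#[N+:5][S-:6].CCOC(=O)[C:4]#[CH:1]`

Two new bonds have to be made in this step, C8-C4 and S6-C1, and the drawing shows where they go: `CCC[C:8]#[N+:5][S-:6].CCOC(=O)[C:4]#[CH:1]>>CCC[c:8]1[n:5][s:6][cH:1][c:4]1C(=O)OCC`. No bond is drawn as breaking. On the left, C8 carries the propyl chain and is triple-bonded to N5, and N5 carries S6. N5 bears the formal positive charge and S6 the formal negative one. In the other molecule, C4 carries the ethyl ester group and is triple-bonded to C1, the end carbon with its one hydrogen. C8 pairs with C4, and S6 pairs with C1. In the product, C8, N5, S6, C1 and C4 make up one five-membered ring, with the propyl chain and the ester group on neighbouring ring carbons, and the formal charges are gone.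

The step drawn here, read from left to right, is a 1,3-dipolar cycloaddition of a nitrile sulfide to an alkyne.

All the geometries come from one level: the saddle point and the minima on both sides were optimised at B3LYP-D3(BJ)/def2-SVP. The energies at PBE0-D3(BJ)/def2-TZVP and ωB97X-D/def2-TZVP are single points on those geometries. A chemist reading one barrier in a paper has a few plain questions here. How much does the barrier change when the level changes and the structures stay as they are? How high does it stand at each level? What happens to it when the count starts from the complex of the two partners? How much energy comes out once the ring is closed?

For all that comes, barriers are counted from the separated molecules; unless something else is named they are given in electronic energy, in the gas phase, at B3LYP-D3(BJ)/def2-SVP. Start with the shifts, taking the levels in the order just named. Set against B3LYP-D3(BJ)/def2-SVP, PBE0-D3(BJ)/def2-TZVP//B3LYP-D3(BJ)/def2-SVP moves the barrier, counted from the separated molecules, by 0.9 kcal/mol, which counts as about the same, both in electronic energy in the gas phase. The remaining level comes next. Set against B3LYP-D3(BJ)/def2-SVP, ωB97X-D/def2-TZVP//B3LYP-D3(BJ)/def2-SVP raises the barrier, counted from the separated molecules, by 6.1 kcal/mol, both in electronic energy in the gas phase.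

Now the barriers themselves, with the geometry's own level at the head of the line. With the saddle point and the minima on both sides kept as optimised at B3LYP-D3(BJ)/def2-SVP, the barrier in electronic energy above the separated molecules in the gas phase comes to 1.0 kcal/mol at B3LYP-D3(BJ)/def2-SVP, 1.9 kcal/mol at PBE0-D3(BJ)/def2-TZVP and 7.0 kcal/mol at ωB97X-D/def2-TZVP.

The two partners meet before the new bonds form. Here the calculation has a barrier of 12.6 kcal/mol in electronic energy above the complex of the two partners at B3LYP-D3(BJ)/def2-SVP in the gas phase. The next entry from the same starting point is a barrier of 10.7 kcal/mol in electronic energy above the complex of the two partners at PBE0-D3(BJ)/def2-TZVP//B3LYP-D3(BJ)/def2-SVP in the gas phase. The two starting points can now be set side by side: counted from the complex of the two partners the barrier in electronic energy at B3LYP-D3(BJ)/def2-SVP in the gas phase is 11.6 kcal/mol higher than counted from the separated molecules. The depth of the complex is no sharp number here: in a double-zeta basis close partners borrow each other's basis functions, and that lowers both the complex and the transition state by a few kcal/mol against the separated molecules.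

Then the other end of the path, with the ring closed. Between the two sides, the calculation has a reaction energy of -88.5 kcal/mol in electronic energy between the separate, relaxed molecules of the two sides at B3LYP-D3(BJ)/def2-SVP in the gas phase. The next entry is a reaction energy of -96.4 kcal/mol in electronic energy between the separate, relaxed molecules of the two sides at PBE0-D3(BJ)/def2-TZVP//B3LYP-D3(BJ)/def2-SVP in the gas phase. The third is a reaction energy of -90.6 kcal/mol in electronic energy between the separate, relaxed molecules of the two sides at ωB97X-D/def2-TZVP//B3LYP-D3(BJ)/def2-SVP in the gas phase.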